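`CC[S:6][O:7][CH2:3][C:9]#[C:1]c1ccc(OC)cc1`

The ring in which the bonds change has five atoms, S6, O7, C3, C9 and C1, and they can be picked out in this drawing: `CC[S:6][O:7][CH2:3][C:9]#[C:1]c1ccc(OC)cc1>>CC[S@:6](=[O:7])[C:1](c1ccc(OC)cc1)=[C:9]=[CH2:3]`. The step drawn here, read from left to right, is a [2,3]-sigmatropic rearrangement of a propargylic sulfenate to an allenyl sulfoxide. On the left, S6 carries an ethyl group and is bonded to O7, O7 is bonded to the methylene carbon C3, and C3 stands on an alkyne whose other carbon, C1, holds the methoxyphenyl group. On the right, sulfur is bonded to C1 and the oxygen is bonded to sulfur alone. Reading across the arrow, the new bond C1-S6 forms and C3-O7 breaks. As drawn, C9-C3 rises to a double bond, O7-S6 rises to a double bond, and C1-C9 goes from triple to double. Nothing leaves and nothing joins, and the number a chemist wants is the height of the saddle point between the two ends. How high is it? Does the answer shift with the kind of energy quoted? From which point is the climb counted?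

The level is ωB97M-V/def2-TZVP//B3LYP-D3(BJ)/def2-SVP in the gas phase, the energies are given in electronic energy and a barrier is counted from the reactant at its lowest located minimum, unless something else is named. The saddle point stands at a barrier of 23.9 kcal/mol above the reactant at its lowest located minimum, in electronic energy at ωB97M-V/def2-TZVP//B3LYP-D3(BJ)/def2-SVP in the gas phase.

Now the other kinds of energy, one at a time, starting from that bare electronic figure. Zero-point energy is the vibrational energy that a molecule keeps even at absolute zero. With this term included, the saddle point stands at a barrier of 22.2 kcal/mol above the reactant at its lowest located minimum, in electronic energy with zero-point energy at ωB97M-V/def2-TZVP//B3LYP-D3(BJ)/def2-SVP in the gas phase. Enthalpy is the next kind, and the climb comes out as a barrier of 21.9 kcal/mol above the reactant at its lowest located minimum, in enthalpy at ωB97M-V/def2-TZVP//B3LYP-D3(BJ)/def2-SVP in the gas phase. Free energy comes next, with the climb at a barrier of 24.4 kcal/mol above the reactant at its lowest located minimum, in free energy (harmonic, 1 atm) at ωB97M-V/def2-TZVP//B3LYP-D3(BJ)/def2-SVP in the gas phase. The barrier, counted from the reactant at its lowest located minimum, moves by 0.5 kcal/mol when free energy (harmonic, 1 atm) takes the place of electronic energy at B3LYP-D3(BJ)/def2-SVP in the gas phase: the two values count as about the same. The low modes get their own treatment in the next figure, a barrier of 23.2 kcal/mol above the reactant at its lowest located minimum, in free energy (low modes after Grimme, 1 atm) at ωB97M-V/def2-TZVP//B3LYP-D3(BJ)/def2-SVP in the gas phase. The standard state is the last thing to vary, and the climb stands at a barrier of 24.4 kcal/mol above the reactant at its lowest located minimum, in free energy (harmonic, 1 M) at ωB97M-V/def2-TZVP//B3LYP-D3(BJ)/def2-SVP in the gas phase. With the low modes treated as well, the figure is a barrier of 23.2 kcal/mol above the reactant at its lowest located minimum, in free energy (low modes after Grimme, 1 M) at ωB97M-V/def2-TZVP//B3LYP-D3(BJ)/def2-SVP in the gas phase.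

Then the starting point. One molecule goes in and one comes out, so the count starts from that one molecule. The minimum at the reactant end of the path is a starting point of its own. The saddle point then stands at a barrier of 23.9 kcal/mol above the minimum at the reactant end of the path, in electronic energy at ωB97M-V/def2-TZVP//B3LYP-D3(BJ)/def2-SVP in the gas phase.

Last comes where the step leads. The step shows a -1.7 kcal/mol reaction energy between the minima at the two ends of the path, in electronic energy at ωB97M-V/def2-TZVP//B3LYP-D3(BJ)/def2-SVP in the gas phase. The calculation also has a 6.9 kcal/mol reaction energy between the minima at the two ends of the path, in electronic energy at B3LYP-D3(BJ)/def2-SVP in the gas phase.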